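Two bonds are at stake in `FC(F)(F)[C:7](/[CH:1]=[CH:2]\[CH3:4])=[CH:5]\F>>FC(F)(F)/[C:7](=[CH:1]/[CH:2]=[CH2:4])[CH2:5]F`: H4-C5 has to form and H4-C4 has to break. Look at where the atoms sit. H4 starts on C4, the methyl carbon at one end of the chain, and it finishes on C5, the carbon that carries the fluorine. Nothing enters and nothing leaves; the trifluoromethyl group stays on C7 throughout. The carbons between the two ends have to reorganise as well: C4-C2 rises to a double bond, C2-C1 drops to a single bond, C1-C7 rises to a double bond and C7-C5 drops to a single bond. So the hydrogen crosses from one end of a five-carbon stretch to the other.

The step drawn here, read from left to right, is a [1,5]-sigmatropic hydrogen shift.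

Anyone planning around this step wants a figure for the climb, and a barrier in a paper is always a barrier at some level. How high is the climb from the reactant to the saddle point? What do two further levels give for it? Does the step release energy or cost energy at each of them? The saddle point and the minima on both sides were optimised at B3LYP-D3(BJ)/def2-SVP, and PBE0-D3(BJ)/def2-SVP and ωB97X-D/6-311+G(d,p) enter as single points on those structures. The level is B3LYP-D3(BJ)/def2-SVP in the gas phase, the energies are given in electronic energy and a barrier is counted from the reactant at its lowest located minimum, unless something else is named.

For the climb itself, the calculation gives a barrier of 32.1 kcal/mol at B3LYP-D3(BJ)/def2-SVP in the gas phase, in electronic energy, above the reactant at its lowest located minimum. Next in line stands a barrier of 30.9 kcal/mol at PBE0-D3(BJ)/def2-SVP//B3LYP-D3(BJ)/def2-SVP in the gas phase, in electronic energy, above the reactant at its lowest located minimum. The third entry is a barrier of 35.4 kcal/mol at ωB97X-D/6-311+G(d,p)//B3LYP-D3(BJ)/def2-SVP in the gas phase, in electronic energy, above the reactant at its lowest located minimum.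

Now the two ends of the step, with the hydrogen on C5 in the product. The starting level returns a -1.9 kcal/mol reaction energy at B3LYP-D3(BJ)/def2-SVP in the gas phase, in electronic energy, between the reactant and the product, each at its lowest located minimum. The second entry is a -0.9 kcal/mol reaction energy at PBE0-D3(BJ)/def2-SVP//B3LYP-D3(BJ)/def2-SVP in the gas phase, in electronic energy, between the reactant and the product, each at its lowest located minimum. The third entry is a -2.0 kcal/mol reaction energy at ωB97X-D/6-311+G(d,p)//B3LYP-D3(BJ)/def2-SVP in the gas phase, in electronic energy, between the reactant and the product, each at its lowest located minimum.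

Back to the climb, with each single point set against the level of the structures, in the same order. From B3LYP-D3(BJ)/def2-SVP to PBE0-D3(BJ)/def2-SVP//B3LYP-D3(BJ)/def2-SVP the barrier, counted from the reactant at its lowest located minimum, falls by 1.2 kcal/mol; both barriers are in electronic energy in the gas phase. For the remaining level, from B3LYP-D3(BJ)/def2-SVP to ωB97X-D/6-311+G(d,p)//B3LYP-D3(BJ)/def2-SVP the barrier, counted from the reactant at its lowest located minimum, rises by 3.3 kcal/mol; both barriers are in electronic energy in the gas phase.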